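Look at what sits on the reacting atoms in `COC(=O)c1ccc(/[CH:2]=[CH:1]/[O:8][CH2:5][CH:4]=[CH2:6])cc1>>COC(=O)c1ccc([C@H:2]([CH2:6][CH:4]=[CH2:5])[CH:1]=[O:8])cc1`. C2 carries the aryl ring, with the ester group para to it, and C1 is bonded to O8. O8 carries the allyl chain at C5, and that chain has its double bond between C4 and C6. What has to change? C2-C6 forms and O8-C5 breaks. C1-O8 rises to a double bond, C5-C4 rises to a double bond, C2-C1 drops to a single bond and C4-C6 drops to a single bond.

As drawn, from left to right, this step is a Claisen-type [3,3]-sigmatropic rearrangement of an allyl vinyl or allyl aryl ether, sulfide or amine.

At the saddle point the six reacting atoms lie in a boat. What barrier should you expect from the structures alone? The forecaster reasoned that nothing would ionize and no proton would move. It reasoned that the conjugation of the enol ether double bond with the ring would be partly given up on the way up, and that this would raise the barrier somewhat. It expected partial benzylic character at C2 to offset that loss to a fair degree. The forecaster expected the boat to cost extra energy through eclipsing of the two three-atom fragments. For the far end of the path, the forecaster reasoned that making the carbonyl should carry the step clearly downhill. It expected the lost conjugation with the ring and the ester to temper that gain.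

Now fix the ground for every number: what follows is electronic energy at ωB97M-V/def2-TZVP on geometries from B3LYP-D3(BJ)/def2-SVP in the gas phase wherever nothing else is named, with each barrier counted from the reactant at its lowest located minimum. How high is the barrier, then? The calculation gives a barrier of 35.9 kcal/mol in electronic energy above the reactant at its lowest located minimum at ωB97M-V/def2-TZVP//B3LYP-D3(BJ)/def2-SVP in the gas phase. The blind forecast of 33.0 kcal/mol for the barrier in electronic energy above the reactant at its lowest located minimum at ωB97M-V/def2-TZVP//B3LYP-D3(BJ)/def2-SVP in the gas phase came out 2.9 kcal/mol too low.

Which other barrier can you quote for this same saddle point? Take zero-point energy and you stand at a barrier of 34.0 kcal/mol in electronic energy with zero-point energy above the reactant at its lowest located minimum at ωB97M-V/def2-TZVP//B3LYP-D3(BJ)/def2-SVP in the gas phase. Enthalpy comes next, with a barrier of 33.7 kcal/mol in enthalpy above the reactant at its lowest located minimum at ωB97M-V/def2-TZVP//B3LYP-D3(BJ)/def2-SVP in the gas phase. The harmonic treatment then offers a barrier of 35.4 kcal/mol in free energy (harmonic, 1 atm) above the reactant at its lowest located minimum at ωB97M-V/def2-TZVP//B3LYP-D3(BJ)/def2-SVP in the gas phase. With the low modes handled after Grimme, you have a barrier of 34.8 kcal/mol in free energy (low modes after Grimme, 1 atm) above the reactant at its lowest located minimum at ωB97M-V/def2-TZVP//B3LYP-D3(BJ)/def2-SVP in the gas phase.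

A standard state names the pressure or concentration at which each species is taken when its free energy is counted, and for a dissolved species that is a fixed concentration. Switch the standard state and the harmonic treatment gives you a barrier of 35.4 kcal/mol in free energy (harmonic, 1 M) above the reactant at its lowest located minimum at ωB97M-V/def2-TZVP//B3LYP-D3(BJ)/def2-SVP in the gas phase. The treatment after Grimme stands at a barrier of 34.8 kcal/mol in free energy (low modes after Grimme, 1 M) above the reactant at its lowest located minimum at ωB97M-V/def2-TZVP//B3LYP-D3(BJ)/def2-SVP in the gas phase.

What happens if you keep the geometries and change the level? Keeping the structures of the saddle point and of the minima on both sides as B3LYP-D3(BJ)/def2-SVP gave them, the barrier in electronic energy above the reactant at its lowest located minimum in the gas phase is 29.6 kcal/mol at B3LYP-D3(BJ)/def2-SVP, 37.4 kcal/mol at M06-2X/def2-TZVP, 35.7 kcal/mol at ωB97X-D/def2-TZVP and 35.9 kcal/mol at ωB97M-V/def2-TZVP. Take the first of the two other functionals: in electronic energy in the gas phase, the change from B3LYP-D3(BJ)/def2-SVP to M06-2X/def2-TZVP//B3LYP-D3(BJ)/def2-SVP raises the barrier, counted from the reactant at its lowest located minimum, by 7.8 kcal/mol. For the second, in electronic energy in the gas phase, the change from B3LYP-D3(BJ)/def2-SVP to ωB97X-D/def2-TZVP//B3LYP-D3(BJ)/def2-SVP raises the barrier, counted from the reactant at its lowest located minimum, by 6.1 kcal/mol.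

And the medium? Going from the gas phase to a conductor-like polarizable continuum model of toluene at B3LYP-D3(BJ)/def2-SVP, in electronic energy, moves the barrier, counted from the reactant at its lowest located minimum, by 0.5 kcal/mol, which counts as about the same. Next, going from the gas phase to the SMD (solvation model based on density) continuum model of toluene at B3LYP-D3(BJ)/def2-SVP, in electronic energy, moves the barrier, counted from the reactant at its lowest located minimum, by 0.4 kcal/mol, which counts as about the same. Then, going from the gas phase to the SMD (solvation model based on density) continuum model of acetonitrile at B3LYP-D3(BJ)/def2-SVP, in electronic energy, moves the barrier, counted from the reactant at its lowest located minimum, by 0.6 kcal/mol, which counts as about the same.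

Where does the step lead? The path ends with a -14.4 kcal/mol reaction energy in electronic energy between the minima at the two ends of the path at ωB97M-V/def2-TZVP//B3LYP-D3(BJ)/def2-SVP in the gas phase. The geometry's own level has a -11.3 kcal/mol reaction energy in electronic energy between the minima at the two ends of the path at B3LYP-D3(BJ)/def2-SVP in the gas phase. The step shows a -16.1 kcal/mol reaction energy in electronic energy between the separate, relaxed molecules of the two sides at ωB97M-V/def2-TZVP//B3LYP-D3(BJ)/def2-SVP in the gas phase. The blind forecast of -14.0 kcal/mol for the reaction energy in electronic energy between the separate, relaxed molecules of the two sides at ωB97M-V/def2-TZVP//B3LYP-D3(BJ)/def2-SVP in the gas phase came out 2.1 kcal/mol too high.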